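Look at the bonds in `CC(=O)[N-:5][N+:2](C)=[CH2:7].Br[C:3]#[CH:8]>>CC(=O)[N:5]1[N:2](C)[CH2:7][CH:8]=[C:3]1Br`: C7-C8 and N5-C3 have to be made, and no bond has to be broken outright. What gives way, then? C7-N2 drops to a single bond, and C8-C3, drawn triple on the left, is drawn double on the right.

Take the left side atom by atom. In `[CH2:7]=[N+:2](C)[N-:5]C(C)=O` you have a chain of three atoms: C7, a methylene end, is double-bonded to N2, and N2 is single-bonded to N5. N2 carries a methyl group and the formal plus charge. N5 carries an acetyl group and the formal minus charge. The other partner, `[CH:8]#[C:3]Br`, is two carbons long: C3 bears the bromine, C8 bears a hydrogen, and a triple bond joins them.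

Which end goes to which? The labels tell you. The methylene carbon C7 meets C8, the carbon with the hydrogen, and N5 meets C3, the carbon with the bromine. How many ring atoms do you get? Count them round the product `CC(=O)[N:5]1[C:3](Br)=[CH:8][CH2:7][N:2]1C`: N5, N2, C7, C8, C3, and back to N5. That is a five-membered ring, with three atoms from one partner and two from the other.

What becomes of the formal charges? The product is drawn with none: N2 and N5 each carry three single bonds. The ring double bond lies between C3 and C8, the bromine stays on C3, next to N5, and C7 is now a ring methylene bonded to N2 and C8. The acetyl and methyl groups stay on N5 and N2, and the nitrogen-nitrogen bond is single on both sides.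

How high is the saddle point of this step?

No structure was relaxed in a solvent: each number there rests on single points at the gas-phase geometries and is set against the gas phase; energies are electronic, at B3LYP-D3(BJ)/def2-SVP, the barrier counted from the complex of the two partners; 0.5 kcal/mol or less counts as about the same. The calculation gives a barrier of 8.6 kcal/mol in the gas phase for this step. In acetonitrile the conductor-like model raises the barrier by 1.9 kcal/mol and SMD raises it by 1.0 kcal/mol. In toluene the conductor-like model raises the barrier by 1.1 kcal/mol and SMD leaves it unchanged to the tenth of a kcal/mol: the second counts as about the same as in the gas phase. In the conductor-like model the barrier comes out 0.8 kcal/mol higher in acetonitrile than in toluene. The charges are IAO charges. As drawn, the labelled atoms are C7, N2 and N5 of the three-atom chain and C3 and C8 of the two-carbon partner: C7-C8 and N5-C3 form, C7-N2 drops to a single bond, and C8-C3 is drawn triple on the left and double on the right. At the transition state the labelled atoms bear 0.15 e less charge, signs aside, than at the reactant end of the path. Of every 100 steps computed alike whose labelled atoms bear over 0.10 e less charge, signs aside, at the transition state, acetonitrile in the conductor-like model lowers the barrier in 31, leaves it about the same in 37 and raises it in 32: this step is one of the 32 with the higher barrier; in SMD acetonitrile raises this step's barrier.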